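`Fc1cccc([C@:5]23O[C@H:7]([CH:6]=[CH:3]2)[C:9](C(F)(F)F)=[C:2]3C(F)(F)F)c1>>Fc1cccc(-[c:5]2o[cH:7][cH:6][cH:3]2)c1.FC(F)(F)[C:9]#[C:2]C(F)(F)F`

`FC(F)(F)[C:9]1=[C:2](C(F)(F)F)[C@:5]2(C3OCCO3)O[C@H:7]1[CH:6]=[CH:3]2>>FC(F)(F)[C:9]#[C:2]C(F)(F)F.C1COC([c:5]2o[cH:7][cH:6][cH:3]2)O1`

As drawn, from left to right, either reaction is a retro-Diels-Alder loss of an alkyne from a 7-oxanorbornadiene to a furan.

The single change between the two structures is the group on C5: the 3-fluorophenyl member carries a 3-fluorophenyl group there, the 1,3-dioxolan-2-yl member a 1,3-dioxolan-2-yl group. Each reactant is a bicycle, a six-membered carbocycle spanned by a one-atom oxygen bridge. The bridge oxygen links the bridgehead carbons C5 and C7; C5 carries the varied group and C7 a hydrogen. Two unsaturated links run between these bridgeheads: C3 and C6 are joined by a double bond and each bears a hydrogen, while C2 and C9 are joined by a double bond and each bears a trifluoromethyl group. In both members C5-C2 and C7-C9 break, and no bond forms between atoms that were unbonded. C9-C2 becomes the triple bond of the alkyne. C3-C6 drops to a single bond, and C5-C3 and C6-C7 each rise to a double bond. The varied group stands directly on C5, an atom that loses a bond, and stays attached to it. The products of each member are a furan, whose ring consists of C5, C3, C6, C7 and the oxygen, with the varied group on C5, and an alkyne with a trifluoromethyl group on each of C9 and C2.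

The kind of energy and the medium stay the same throughout: electronic energy, in the gas phase; no structure is optimised anew for either level: the geometries are those of B3LYP-D3(BJ)/def2-SVP; either member's barrier starts from the reactant at its lowest located minimum; two barriers that lie 1.0 kcal/mol or less apart count as too close to call.

At B3LYP-D3(BJ)/def2-SVP the calculation gives 28.6 kcal/mol for the 3-fluorophenyl member and 34.3 kcal/mol for the 1,3-dioxolan-2-yl member; between the two lies a gap of 5.7 kcal/mol, the 3-fluorophenyl member being the lower.

The barriers at B3LYP-D3(BJ)/def2-TZVP are 26.2 kcal/mol for the 3-fluorophenyl member and 31.1 kcal/mol for the 1,3-dioxolan-2-yl member: the two lie 4.9 kcal/mol apart, and the 3-fluorophenyl member has the lower barrier.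

With the change of level the 3-fluorophenyl member's barrier moves by -2.4 kcal/mol and the 1,3-dioxolan-2-yl member's by -3.2 kcal/mol; the gap, the 1,3-dioxolan-2-yl member's barrier less the 3-fluorophenyl member's, goes from +5.7 kcal/mol to +4.9 kcal/mol: a move of 0.8 kcal/mol.

Among 202 counted pairs that 157 reactions of the class form, the sizes of the moves have these medians: 1.6 kcal/mol for a barrier, 0.2 kcal/mol for a gap; for eight of ten gaps the move is 0.4 kcal/mol or less; of the 95 pairs whose gap is called at B3LYP-D3(BJ)/def2-SVP, the order at B3LYP-D3(BJ)/def2-TZVP is the same in 87, the reverse in none and too close to call in 8; this pair is one of those counted.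

With a further pair of the class in view, what the gap is at B3LYP-D3(BJ)/def2-SVP serves as the estimate at B3LYP-D3(BJ)/def2-TZVP, and eight of ten stay within 0.4 kcal/mol of that; a single barrier is another matter: its median move, 1.6 kcal/mol, is at least twice the gap's, 0.2 kcal/mol; what is counted is what the change of level does to a pair's gap, not the error of either level.

This pair's gap moves by 0.8 kcal/mol, beyond the allowance of 0.4 kcal/mol; the 3-fluorophenyl member has the lower barrier at B3LYP-D3(BJ)/def2-SVP and at B3LYP-D3(BJ)/def2-TZVP alike: the order holds.

How often such an estimate holds was counted on some computed cases of the class; for further cases it may hold less often.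

With the geometries unchanged, a better level, ωB97M-V/def2-TZVP, gives barriers of 35.7 kcal/mol for the 3-fluorophenyl member and 39.9 kcal/mol for the 1,3-dioxolan-2-yl member.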